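`C[C:8](C)(c1ccc(C(F)(F)F)cc1)[C:6](=[O:7])[N-:4][Cl:1]`

Start with the left side of the drawing. N4 carries the chlorine Cl1 and the formal negative charge, and it is bonded to the carbonyl carbon C6, whose oxygen is O7. Next to C6 stands C8, a carbon with two methyl groups and a benzene ring, and that ring has a trifluoromethyl group at the para position. The whole step, with labels, is `C[C:8](C)(c1ccc(C(F)(F)F)cc1)[C:6](=[O:7])[N-:4][Cl:1]>>C[C:8](C)(c1ccc(C(F)(F)F)cc1)[N:4]=[C:6]=[O:7].[Cl-:1]`.

As drawn, from left to right, this step is a Hofmann rearrangement of an N-haloamide anion to an isocyanate and a halide ion.

Reading across the arrow, C8 leaves C6 and ends up on N4. The C8-C6 bond breaks, the N4-Cl1 bond breaks and the C8-N4 bond forms. The C6-N4 bond rises to a double bond, and Cl1 leaves as a chloride ion.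

Someone planning a reaction wants one barrier, yet one saddle point can be quoted as several numbers. How high is this one? How far does the number move with the kind of energy, with the method and with the surrounding medium? And where does the step lead?

Unless the sentence names something else, read every energy as electronic energy at ωB97M-V/def2-TZVP on geometries from B3LYP-D3(BJ)/ma-def2-SVP (with p functions on hydrogen) in a conductor-like polarizable continuum model of water and every barrier as measured from the reactant at its lowest located minimum; the geometries were optimised in that medium too.

Starting from the bare electronic energy, the calculation gives a 22.0 kcal/mol barrier in electronic energy above the reactant at its lowest located minimum at ωB97M-V/def2-TZVP//B3LYP-D3(BJ)/ma-def2-SVP (with p functions on hydrogen) in a conductor-like polarizable continuum model of water. With zero-point energy counted in, the figure is a 20.4 kcal/mol barrier in electronic energy with zero-point energy above the reactant at its lowest located minimum at ωB97M-V/def2-TZVP//B3LYP-D3(BJ)/ma-def2-SVP (with p functions on hydrogen) in a conductor-like polarizable continuum model of water. Enthalpy comes next, as a 20.7 kcal/mol barrier in enthalpy above the reactant at its lowest located minimum at ωB97M-V/def2-TZVP//B3LYP-D3(BJ)/ma-def2-SVP (with p functions on hydrogen) in a conductor-like polarizable continuum model of water. The step to free energy brings a 20.0 kcal/mol barrier in free energy (harmonic, 1 atm) above the reactant at its lowest located minimum at ωB97M-V/def2-TZVP//B3LYP-D3(BJ)/ma-def2-SVP (with p functions on hydrogen) in a conductor-like polarizable continuum model of water. Handling the low modes after Grimme gives a 20.0 kcal/mol barrier in free energy (low modes after Grimme, 1 atm) above the reactant at its lowest located minimum at ωB97M-V/def2-TZVP//B3LYP-D3(BJ)/ma-def2-SVP (with p functions on hydrogen) in a conductor-like polarizable continuum model of water.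

The standard state behind the free energy of a dissolved species is the reference concentration or pressure at which that species is taken to be present. With the other standard state, the harmonic treatment gives a 20.0 kcal/mol barrier in free energy (harmonic, 1 M) above the reactant at its lowest located minimum at ωB97M-V/def2-TZVP//B3LYP-D3(BJ)/ma-def2-SVP (with p functions on hydrogen) in a conductor-like polarizable continuum model of water. The low modes after Grimme then give a 20.0 kcal/mol barrier in free energy (low modes after Grimme, 1 M) above the reactant at its lowest located minimum at ωB97M-V/def2-TZVP//B3LYP-D3(BJ)/ma-def2-SVP (with p functions on hydrogen) in a conductor-like polarizable continuum model of water.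

The method behind the energy is the next thing to vary, on unchanged structures.

The barrier in electronic energy above the reactant at its lowest located minimum in a conductor-like polarizable continuum model of water, always with the saddle point and the minima on both sides as optimised at B3LYP-D3(BJ)/ma-def2-SVP (with p functions on hydrogen), comes to 13.2 kcal/mol at B3LYP-D3(BJ)/ma-def2-SVP (with p functions on hydrogen), 14.4 kcal/mol at B3LYP-D3(BJ)/def2-TZVP, 19.0 kcal/mol at PBE0-D3(BJ)/def2-TZVP, 21.0 kcal/mol at ωB97X-D/def2-TZVP and 22.0 kcal/mol at ωB97M-V/def2-TZVP.

Last comes the surrounding medium. Going from the gas phase to a conductor-like polarizable continuum model of dichloromethane at B3LYP-D3(BJ)/ma-def2-SVP (with p functions on hydrogen), both on the geometries optimised in a conductor-like polarizable continuum model of water, in electronic energy, lowers the barrier, counted from the reactant at its lowest located minimum, by 4.2 kcal/mol. Then, going from the gas phase to a conductor-like polarizable continuum model of acetonitrile at B3LYP-D3(BJ)/ma-def2-SVP (with p functions on hydrogen), both on the geometries optimised in a conductor-like polarizable continuum model of water, in electronic energy, lowers the barrier, counted from the reactant at its lowest located minimum, by 4.9 kcal/mol. The third case is the medium of the geometries: going from the gas phase to a conductor-like polarizable continuum model of water at B3LYP-D3(BJ)/ma-def2-SVP (with p functions on hydrogen), both on the geometries optimised in a conductor-like polarizable continuum model of water, in electronic energy, lowers the barrier, counted from the reactant at its lowest located minimum, by 5.1 kcal/mol.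

That leaves the end of the path, with the isocyanate and the chloride ion formed.

The step ends with a reaction energy of -48.3 kcal/mol in electronic energy between the minima at the two ends of the path at B3LYP-D3(BJ)/ma-def2-SVP (with p functions on hydrogen) in a conductor-like polarizable continuum model of water.

The calculation also finds a reaction energy of -40.2 kcal/mol in electronic energy between the minima at the two ends of the path at ωB97M-V/def2-TZVP//B3LYP-D3(BJ)/ma-def2-SVP (with p functions on hydrogen) in a conductor-like polarizable continuum model of water.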